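`[CH2:4]=[CH:2][CH2:7][O:8][CH:5]=[CH2:3]>>[CH2:4]([CH:2]=[CH2:7])[CH2:3][CH:5]=[O:8]`

`Cl[C:5]([O:8][CH2:7][CH:2]=[CH2:4])=[CH2:3]>>Cl[C:5](=[O:8])[CH2:3][CH2:4][CH:2]=[CH2:7]`

The pair shown is made of two reactions of a single class: from left to right as drawn, a Claisen-type [3,3]-sigmatropic rearrangement of an allyl vinyl or allyl aryl ether, sulfide or amine each time.

One swap separates the two drawings: the hydrogen on C5 in the hydrogen member is a chlorine on C5 in the chloro member. On the left-hand side, each member is an open-chain ether: O8 links C5, which carries a double bond to C3, to the allyl unit C7, C2, C4. On the right-hand side, each member is again an open chain, with C5 now a carbonyl carbon: an aldehyde in the hydrogen member, an acid chloride in the chloro member. The chain ends in a terminal alkene made of C2 and C7. The right-hand side has the new bond C3-C4, and O8-C7 is gone. C5-O8 and C7-C2 each rise to a double bond; C3-C5 and C2-C4 each drop to a single bond. The changed group sits on C5 on each side. C5 is itself an atom whose bonds change, and it is bonded to C3 of the new bond and O8 of the lost one.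

Lower means more negative or less positive, and a lower member is named only where the two differ by more than 1.0 kcal/mol; the four numbers rest on the structures optimised at B3LYP-D3(BJ)/def2-SVP, on which the harmonic frequencies are computed at the same level; a reaction energy is, for both members, the difference between the reactant and the product, each at its lowest located minimum, left-hand side subtracted from right-hand side; the four reaction energies are computed at B3LYP-D3(BJ)/def2-SVP for the gas phase; free energy is meant at 298.15 K, with each molecule as an ideal gas at 1 atm. The hydrogen member has a reaction energy of -17.0 kcal/mol in electronic energy, the chloro member one of -30.7 kcal/mol; the two differ by 13.7 kcal/mol, with the chloro member the lower. The reaction energies in free energy are -18.0 kcal/mol (the hydrogen member) and -30.4 kcal/mol (the chloro member): a difference of 12.4 kcal/mol, and the chloro member lies lower. The difference, the chloro member's reaction energy less the hydrogen member's, is itself a reaction energy: that of a formal exchange, the chloro member's reaction run forwards and the hydrogen member's run backwards. The step from electronic energy to free energy changes the reaction energy of the hydrogen member by -1.0 kcal/mol and that of the chloro member by +0.3 kcal/mol; the difference was -13.7 kcal/mol and becomes -12.4 kcal/mol: a change of 1.3 kcal/mol. Within the class (1,477 counted pairs from 1,515 reactions), one reaction energy shifts by 0.7 kcal/mol and a pair's difference by 0.6 kcal/mol (median sizes); in eight pairs out of ten the difference changes by 1.2 kcal/mol at most; a lower member is named in electronic energy in 1,083 pairs; in free energy that member stays lower in 939, gives way in none, and the call is too close in 144; that count includes this pair. If the pair is a new one of this class, take the difference as it stands in electronic energy and use that value in free energy: eight pairs out of ten stay within 1.2 kcal/mol; the lower member stays the lower in 939 of 1,083 pairs that can be ranked; single reaction energies are shifted more, but less than twice as much: 0.7 kcal/mol against 0.6 kcal/mol in the median; the 1.2 kcal/mol reflects how the differences scatter, not how accurate the harmonic treatment is. This pair: a change of 1.3 kcal/mol in the difference, outside the 1.2 kcal/mol that covers eight pairs in ten; the ranking is the same both times: the chloro member lies lower in electronic energy and in free energy.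

How often such an estimate holds was counted on some computed cases of the class; for further cases it may hold less often.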